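What the forecaster could see were the drawn structures, the bonds that change, the level and the medium; it saw no energy, no length and no bond order from the calculation. The step as drawn is `CC(C)C/[C:4](=[CH:2]/[C:6](C)=[O:3])[CH3:5]>>CC(C)C[C:4](/[CH:2]=[C:6](/C)[OH:3])=[CH2:5]`.

As drawn, from left to right, this step is a [1,5] sigmatropic shift of hydrogen from a methyl group, cis to the carbonyl group, to the oxygen of an enone or enal, giving a dienol.

The structures can be read atom by atom. In the reactant C4 carries the isobutyl group and the methyl carbon C5, and a double bond joins it to C2. C2 is joined to C6, which bears a second methyl group and the carbonyl oxygen O3. H5 is bonded to C5 in the reactant and to O3 in the product. Neither molecule as drawn contains a ring. H5-C5 breaks and H5-O3 forms. C5-C4 rises to a double bond, C4-C2 drops to a single bond, C2-C6 rises to a double bond, and C6-O3 drops to a single bond. The product thus carries a hydroxyl group on C6 and a methylene end at C4.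

From these structures the forecaster pictured a single cyclic shift, with the double bonds moving in step with the hydrogen. The forecaster argued that the hydrogen would have to cross a long distance between two atoms that are not bonded to each other. It concluded that the barrier should be high for that reason. The forecaster reasoned that the dienol would give up the strong carbon-oxygen double bond for a weaker carbon-carbon double bond and an oxygen-hydrogen bond. It inferred that the step should be uphill. The forecaster argued that an uphill step would push the transition state toward the product side. It expected H5-C5 to be stretched at that point and H5-O3 to be already short. The forecaster guessed a figure for the barrier and a length for each of the two bonds to H5. It concluded that the transition state would be late.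

The calculation takes up the same questions, beginning with the energy. Unless the sentence names something else, read every energy as electronic energy at ωB97M-V/def2-TZVP on geometries from B3LYP-D3(BJ)/def2-SVP in the gas phase and every barrier as measured from the reactant at its lowest located minimum. The climb to the transition state comes out as a barrier of 30.1 kcal/mol above the reactant at its lowest located minimum, in electronic energy at ωB97M-V/def2-TZVP//B3LYP-D3(BJ)/def2-SVP in the gas phase. The blind forecast of 39.0 kcal/mol for the barrier in electronic energy above the reactant at its lowest located minimum at ωB97M-V/def2-TZVP//B3LYP-D3(BJ)/def2-SVP in the gas phase was 8.9 kcal/mol too high. For the step as a whole the computed figure is a reaction energy that comes to 11.7 kcal/mol between the reactant and the product, each at its lowest located minimum, in electronic energy at ωB97M-V/def2-TZVP//B3LYP-D3(BJ)/def2-SVP in the gas phase.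

By bond order is meant the Wiberg bond order in the IAO basis, by charge the IAO charge, at B3LYP-D3(BJ)/def2-SVP. What does the path look like? The path runs in one stage. The transition state carries a single imaginary frequency of 1757i cm-1. Of the stretching of the two forming and breaking bonds in the imaginary mode, H5-O3 makes up 53%.

How far has the hydrogen travelled at that point? Take the bond that breaks. The optimised structures have H5-C5 at 1.09 Å at the reactant end of the path and H5-C5 at 1.40 Å at the transition state. The forecast of 1.40 Å for H5-C5 was exactly right, which counts as a hit. Now the bond that forms. Its two computed values are H5-O3 at 0.97 Å at the product end of the path and H5-O3 at 1.24 Å at the transition state. The forecast of 1.23 Å for H5-O3 was 0.01 Å too short, which counts as a hit.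

Where does the charge stand on the three atoms of the transfer? The migrating atom appears as H5 with a charge of 0.17 e at the reactant end of the path and as H5 with a charge of 0.27 e at the transition state. The carbon that gives it up appears as C5 with a charge of -0.40 e at the reactant end of the path and as C5 with a charge of -0.47 e at the transition state. The oxygen that receives it appears as O3 with a charge of -0.42 e at the reactant end of the path and as O3 with a charge of -0.44 e at the transition state.

The bonding comes next. The two bonds to the migrating atom stand as H5-O3 with a bond order of 0.43 and H5-C5 with a bond order of 0.43. The carbon chain shows C5-C4 with a bond order of 1.36, C2-C6 with a bond order of 1.37 and C4-C2 with a bond order of 1.38. The carbon-oxygen bond appears as C6-O3 with a bond order of 1.41. H5-O3 stands at 52% of its change in bond order, and H5-C5 stands at 56% of its change in bond order. On average the two forming and breaking bonds stand at 54% of their change in bond order. At the transition state, H5-C5 and H5-O3 are about equally far along. As for the position of the saddle point along the path, the blind forecast that the transition state would be late does not hold: the transition state is central.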